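`O=[C:6]=[CH:3]Cl.C[Si](C)(C)CC[CH:4]=[O:9]`

Chlorine and one hydrogen sit on C3 of `O=[C:6]=[CH:3]Cl`, and C3 is doubly bonded to C6, which carries the terminal oxygen. In `C[Si](C)(C)CC[CH:4]=[O:9]` the aldehyde carbon C4 bears one hydrogen and a chain of two methylene groups ending at a trimethylsilyl group, and C4 is doubly bonded to O9. The product `C[Si](C)(C)CC[C@@H:4]1[O:9][C:6](=O)[C@H:3]1Cl` is drawn with a four-membered ring. The atoms of that ring are C3, C4, O9 and C6; the chlorine stays on C3, the chain stays on C4, and C6 keeps its outer oxygen as a carbonyl group. Two bonds form, C3-C4 and C6-O9. C3-C6 drops to a single bond, and C4-O9 drops to a single bond.

The forecaster reasoned that the central carbon C6 would be strongly electrophilic and that O9 would be the nucleophilic end of the carbonyl group. O9 should therefore approach C6 first. That approach should build cationic character on C4 and enolate-like character on C3. The chlorine on C3 should help to carry the negative charge there. The forecaster reasoned that the chlorine would also make the ketene more electron poor, which should lower the barrier. The forecaster argued that C3-C4 would need the ketene to twist before C3 could reach C4. It concluded that C6-O9 would change before C3-C4. The transition state was expected to be central, with the carbon-oxygen bond partly formed and the carbon-carbon bond barely begun. The forecaster pictured a single saddle followed by a distinct later phase for the carbon-carbon bond, and it concluded that the path would run in two stages.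

The calculation takes up these points along the path, from the reactant end to the product end. From here on, energies are given in electronic energy at B3LYP-D3(BJ)/def2-SVP in the gas phase, unless something else is named, and a barrier is counted from the complex of the two partners. Likewise, charges are IAO charges and bond orders are Wiberg bond orders in the IAO basis. Along the path, the atoms to watch are the two pairs that must join. 25% into the stretch of the path in which the bonds change, the electronic energy at B3LYP-D3(BJ)/def2-SVP in the gas phase stands at 19.3 kcal/mol above the complex of the two partners; C3-C4 is 2.45 Å long (bond order 0.20), C6-O9 is 1.77 Å long (0.42).

Where on the path does the transition state lie? The transition state lies at 29% of the stretch of the path in which the bonds change. At that saddle point the calculation finds a barrier in electronic energy above the complex of the two partners at B3LYP-D3(BJ)/def2-SVP in the gas phase that comes to 19.6 kcal/mol. Beside it stands a barrier in electronic energy above the complex of the two partners at ωB97M-V/def2-TZVP//B3LYP-D3(BJ)/def2-SVP in the gas phase that comes to 22.2 kcal/mol. The blind forecast of 18.0 kcal/mol for the barrier in electronic energy above the complex of the two partners at B3LYP-D3(BJ)/def2-SVP in the gas phase came out 1.6 kcal/mol too low, which counts as a hit. As to the place of the saddle on the path, the blind forecast that the transition state would be central does not hold: judged by how far the bond changes have come, the transition state is early.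

Past the saddle, the same two pairs of atoms remain the thing to watch, now on the product side of the path. 74% into the stretch of the path in which the bonds change, the electronic energy at B3LYP-D3(BJ)/def2-SVP in the gas phase stands at 0.3 kcal/mol below the complex of the two partners; C3-C4 is 1.78 Å long (bond order 0.84), C6-O9 is 1.40 Å long (0.94).

Do the bonds change together or one after the other? C6-O9 reaches half of its change at 31% of the stretch of the path in which the bonds change; C3-C4 reaches half of its change at 42% of that stretch. The shape of the path: the blind forecast that the path would run in two stages does not hold: along the path the bonds change in one stage. The forecast that C6-O9 would change before C3-C4 along the path has the numbers leaning for it: they put C6-O9 ahead, though not by enough on every measure for a firm call.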